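`C[C-:5]([N+:4](CC#N)=[CH2:7])[CH:1]=[C:3](C)[CH3:9]`

H9-C9 has to break and H9-C7 has to form in `C[C-:5]([N+:4](CC#N)=[CH2:7])[CH:1]=[C:3](C)[CH3:9]>>C/[C:5]([N:4](CC#N)[CH3:7])=[CH:1]/[C:3](C)=[CH2:9]`. H9 starts on C9, a methyl carbon attached to C3, and ends on C7, the methylene carbon attached to the positively charged N4.

As drawn, from left to right, this step is a [1,6] shift of hydrogen from a methyl group, cis to the dipole on the far carbon of the vinyl group, to the methylene end of a vinyl azomethine ylide, giving an N-methyl-1-aminodiene.

What happens to the chain between these two carbons? C1-C5 rises to a double bond and C3-C1 drops to a single bond. C9-C3 rises to a double bond, leaving C9 as a terminal methylene in the product `[CH2:9]=[C:3](C)/[CH:1]=[C:5](/C)[N:4]([CH3:7])CC#N`. N4-C7 drops to a single bond, and C7 ends as a methyl group on N4. The reactant is drawn with formal charges on N4 and C5, and the product is drawn with none. The arm with the cyano group on N4 looks alike on both sides.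

How high is the saddle point of this step? The same saddle point can be quoted as several different numbers, all correct. How far does the figure move between levels of theory on the same geometries? And where does the step end in energy?

Take the height of the saddle point first. Unless something else is named, an energy here is an electronic energy at ωB97M-V/def2-TZVP on geometries from B3LYP-D3(BJ)/def2-SVP in the gas phase and a barrier is counted from the reactant at its lowest located minimum. For the passage of H9 from C9 to C7, the calculation finds an 8.3 kcal/mol barrier at ωB97M-V/def2-TZVP//B3LYP-D3(BJ)/def2-SVP in the gas phase, in electronic energy, above the reactant at its lowest located minimum.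

What do the other levels give for this saddle point? On the geometries optimised at B3LYP-D3(BJ)/def2-SVP, the saddle point's and those of the minima on both sides, the barrier in electronic energy above the reactant at its lowest located minimum in the gas phase comes to 5.6 kcal/mol at B3LYP-D3(BJ)/def2-SVP, 6.7 kcal/mol at B3LYP/6-31G(d), 8.4 kcal/mol at M06-2X/6-311+G(d,p), 6.8 kcal/mol at M06-2X/6-31G(d) and 8.3 kcal/mol at ωB97M-V/def2-TZVP.

Each of these figures can also be set against the level that supplied the geometries. In electronic energy in the gas phase, the change from B3LYP-D3(BJ)/def2-SVP to B3LYP/6-31G(d)//B3LYP-D3(BJ)/def2-SVP raises the barrier, counted from the reactant at its lowest located minimum, by 1.1 kcal/mol. In the second comparison, in electronic energy in the gas phase, the change from B3LYP-D3(BJ)/def2-SVP to M06-2X/6-31G(d)//B3LYP-D3(BJ)/def2-SVP raises the barrier, counted from the reactant at its lowest located minimum, by 1.2 kcal/mol. And in the third comparison, in electronic energy in the gas phase, the change from B3LYP-D3(BJ)/def2-SVP to M06-2X/6-311+G(d,p)//B3LYP-D3(BJ)/def2-SVP raises the barrier, counted from the reactant at its lowest located minimum, by 2.8 kcal/mol.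

Where does the step lead?

The calculation gives a -26.7 kcal/mol reaction energy at B3LYP-D3(BJ)/def2-SVP in the gas phase, in electronic energy, between the minima at the two ends of the path.

The step has a -32.3 kcal/mol reaction energy at ωB97M-V/def2-TZVP//B3LYP-D3(BJ)/def2-SVP in the gas phase, in electronic energy, between the minima at the two ends of the path.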